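`CC/[N+:6]([O-:8])=[CH:2]/c1ccccc1.[CH2:7]=[S:9]`

Two new bonds have to be made, C2-S9 and O8-C7, in `CC/[N+:6]([O-:8])=[CH:2]/c1ccccc1.[CH2:7]=[S:9]>>CC[N:6]1[O:8][CH2:7][S:9][C@H:2]1c1ccccc1`. Take nothing on trust beyond that drawing; read it atom by atom. C2-N6 drops to a single bond. S9-C7 drops to a single bond. N6-O8 is drawn single on both sides of the arrow; N6 carries a formal positive charge and O8 a formal negative charge on the left, and both are neutral on the right. As drawn, from left to right, this step is a 1,3-dipolar cycloaddition of a nitrone to a thiocarbonyl group.

On the left stands `CC/[N+:6]([O-:8])=[CH:2]/c1ccccc1`: N6 bears an ethyl group, C2 bears a phenyl ring and one hydrogen, and O8 is bonded to N6 alone. Beside it stands `[CH2:7]=[S:9]`, where C7 is a methylene end and S9 its only neighbour. On the right stands `CC[N:6]1[O:8][CH2:7][S:9][C@H:2]1c1ccccc1`. Count its ring for yourself: N6, O8, C7, S9 and C2 close a ring of five atoms, with the ethyl group still on N6 and the phenyl ring still on C2. A drawing gives connections; heights and distances have to come from the calculation.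

Here the level is B3LYP-D3(BJ)/def2-SVP in the gas phase, energies are told in electronic energy and a barrier is measured from the complex of the two partners, save where something else is named. Bond orders are Wiberg bond orders in the IAO basis.

What separates C2 from S9, and O8 from C7, close to the start of the stretch in which the bonds change? Once 3% of the stretch of the path in which the bonds change lies behind, the electronic energy at B3LYP-D3(BJ)/def2-SVP in the gas phase has come to 0.8 kcal/mol above the complex of the two partners; C2-S9 measures 2.88 Å (bond order 0.09), O8-C7 measures 2.36 Å (0.17).

Now the saddle point: where does the transition state lie? The transition state lies at 39% of the stretch of the path in which the bonds change. And how far have the bond changes come at that point? Judged by how far the bond changes have come at the transition state, 33% on average (under 40% early, over 60% late), the transition state is early; the per cent of the stretch says where it lies on the way, which is another measure. At that transition state C2, N6, O8, C7 and S9 form a ring of five atoms.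

How high does it stand? The calculation gives a 2.9 kcal/mol barrier above the complex of the two partners, in electronic energy at B3LYP-D3(BJ)/def2-SVP in the gas phase. Beside it stands a 3.5 kcal/mol barrier above the complex of the two partners, in electronic energy at ωB97M-V/def2-TZVP//B3LYP-D3(BJ)/def2-SVP in the gas phase.

Along the path the bonds change in one stage.

A sceptic asks for the distances once more: what do C2-S9 and O8-C7 measure on the product side of the transition state? Once 74% of the stretch of the path in which the bonds change lies behind, the electronic energy at B3LYP-D3(BJ)/def2-SVP in the gas phase has come to 4.8 kcal/mol below the complex of the two partners; C2-S9 measures 2.30 Å (bond order 0.60), O8-C7 measures 1.51 Å (0.86). The path goes on beyond the point at 74% of that stretch: the energy there is still 10.1 kcal/mol above the minimum at the product end of the path. The step has a reaction energy of -14.9 kcal/mol between the minima at the two ends of the path, in electronic energy at B3LYP-D3(BJ)/def2-SVP in the gas phase.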